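On the left of `C/[N:4]=[N+:1](\C)[N-:3]C(=O)C(F)(F)F.C[C:8]([N+](=O)[O-])=[CH2:9]>>C[N:4]1[N:1](C)[N:3](C(=O)C(F)(F)F)[CH2:9][C@@:8]1(C)[N+](=O)[O-]`, N4 and N1 each bear a methyl group, N3 bears a trifluoroacetyl group, C8 bears a methyl group and a nitro group, and C9 is a bare methylene end. As drawn, from left to right, this step is a 1,3-dipolar cycloaddition of an azimine to an alkene. The azimine `C/[N:4]=[N+:1](\C)[N-:3]C(=O)C(F)(F)F` is an open chain of three nitrogen atoms: N4 is joined to N1 by a double bond, and N1 to N3 by a single bond. The formal positive charge stands on N1, the central atom of the chain, and the formal negative charge on N3, the atom that carries the carbonyl carbon. The alkene `[CH2:9]=[C:8](C)[N+](=O)[O-]` is a three-carbon molecule with its double bond between C8 and C9; its nitro group has formal charges of its own, positive on nitrogen and negative on one oxygen. On the right stands one molecule, `C[N:1]1[N:3](C(=O)C(F)(F)F)[CH2:9][C@@:8](C)([N+](=O)[O-])[N:4]1C`. It is a five-membered ring of three adjacent nitrogen atoms and two adjacent carbon atoms. Two bonds are new: N4-C8 forms, joining the methyl-bearing end of the chain to the carbon with the nitro group, and N3-C9 forms, joining the acylated end to the methylene carbon. No bond between two atoms is gone. N4-N1 drops to a single bond, and C8-C9 drops to a single bond. N1 and N3 carry no formal charge in the product, and each of the three ring nitrogens has three single bonds. C8 holds four different groups, namely N4, C9, the methyl group and the nitro group, and the product is drawn with one definite configuration at that centre. One set of geometries, optimised at B3LYP-D3(BJ)/def2-SVP, serves both levels; each reaction energy is taken between the separate, relaxed molecules of the two sides; electronic energies in the gas phase are used throughout. The reaction energy of this step is -43.0 kcal/mol at B3LYP-D3(BJ)/def2-SVP, -43.3 kcal/mol at ωB97M-V/def2-TZVP; the shift is -0.3 kcal/mol. Over 232 counted steps of this class, the shift has its median at -1.5 kcal/mol; -2.9 kcal/mol to -0.2 kcal/mol holds eight of ten; this step is among those counted and lies inside that span. For a further step of this class, the estimate of the reaction energy at ωB97M-V/def2-TZVP is the value at B3LYP-D3(BJ)/def2-SVP less 1.5 kcal/mol, give or take 1.4 kcal/mol, as far as that span reaches from the median; the margin is on the shift between the two levels alone, not on how accurate either level is. Worked on this step, -43.0 kcal/mol less 1.5 kcal/mol makes -44.5 kcal/mol; at ωB97M-V/def2-TZVP the calculation gives -43.3 kcal/mol, 1.2 kcal/mol away, inside the margin.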